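A: On seeing `C=[N:7][CH:9](C)[CH2:8][OH:3]>>C=[N:7][CH2:8][CH:9](C)[OH:3]`, the thought that comes at once is of a swap across one carbon-carbon bond. The hydroxyl group stands on C8 in the reactant, and the imine nitrogen stands on C9, which also carries the methyl group. C8-O3 and C9-N7 break, C8-N7 and C9-O3 form, and the carbon skeleton stays as drawn.

B: Four bonds change in one drawing. What did the forecaster make of that?

A: The forecaster reasoned that this would be a dyotropic exchange, with both groups passing through bridging positions over the same carbon-carbon bond at the same time.

B: And what would that cost?

A: The forecaster pictured a doubly bridged array with stretched partial bonds and poor overlap. The forecaster argued that each migrating atom would have to bind two carbons through a lone pair. Neither group would offer a low-lying orbital to ease the transfer. The forecaster concluded that the path would be very costly.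

B: What about the partial bonds themselves?

A: The forecaster reasoned that a partial carbon-nitrogen bond should be intrinsically longer than a carbon-oxygen one.

B: Where would the saddle point lie between the two ends?

A: The forecaster judged the exchange nearly symmetric and close to neutral. The transition state should then sit roughly midway, with both bridging atoms about equidistant from the two carbons. That would make it central.

B: Now the calculation. How high is the climb?

A: One convention comes ahead of any energy: what follows is electronic energy at B3LYP-D3(BJ)/def2-SVP in the gas phase wherever nothing else is named, with each barrier counted from the minimum at the reactant end of the path. The calculation gives a barrier in electronic energy above the minimum at the reactant end of the path at B3LYP-D3(BJ)/def2-SVP in the gas phase that comes to 98.1 kcal/mol. The blind forecast of 65.0 kcal/mol for the barrier in electronic energy above the minimum at the reactant end of the path at B3LYP-D3(BJ)/def2-SVP in the gas phase was 33.1 kcal/mol too low.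

B: On to the geometry. Start with C8-O3, the bond that breaks.

A: The path starts from C8-O3 measuring 1.41 Å at the reactant end of the path and reaches C8-O3 measuring 1.90 Å at the transition state. The forecast of 1.95 Å for C8-O3 was 0.05 Å too long, which counts as a hit.

B: And C8-N7, the new bond on that carbon?

A: The optimised saddle point has C8-N7 measuring 2.16 Å. The forecast of 2.05 Å for C8-N7 was 0.11 Å too short, which counts as a hit. The finished bond appears as C8-N7 measuring 1.44 Å at the product end of the path.

B: That leaves the two bonds at C9.

A: For the oxygen arriving there, the computed path has C9-O3 measuring 2.00 Å at the transition state and then C9-O3 measuring 1.42 Å at the product end of the path. For the nitrogen departing, it runs from C9-N7 measuring 1.46 Å at the reactant end of the path to C9-N7 measuring 2.28 Å at the transition state. Across the two oxygen contacts, C8-O3 at the transition state, 1.90 Å, is shorter than C9-O3, 2.00 Å.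

B: How does the electron count look at the saddle point?

A: The charges are IAO charges and the bond orders are of Wiberg's kind, in the IAO basis. Oxygen carries a charge of -0.53 e on O3 at the reactant end of the path and a charge of -0.64 e on O3 at the transition state. Nitrogen carries a charge of -0.25 e on N7 at the reactant end of the path and a charge of -0.39 e on N7 at the transition state. On the carbons, C9 goes with a charge of 0.00 e on C9 at the reactant end of the path and a charge of 0.11 e on C9 at the transition state, and C8 with a charge of -0.02 e on C8 at the reactant end of the path and a charge of -0.05 e on C8 at the transition state.

B: And the bonds, in those same terms?

A: The bonds being made stand at C8-N7 with a bond order of 0.29 and C9-O3 with a bond order of 0.36. The bonds being broken keep C8-O3 with a bond order of 0.42 and C9-N7 with a bond order of 0.25.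

B: What shape does the path take, and how far has each bond come?

A: In the calculation, the path runs in one stage, with a synchronicity of 0.76 at the transition state. C8-N7 has covered 28% of the way to its product bond order at the transition state, and C9-O3 has covered 35% of the way to its product bond order. C8-O3 has covered 59% of the way to its product bond order, and C9-N7 has covered 76% of the way to its product bond order. Along the path C8-N7 lags behind C9-N7, and along the path C9-O3 lags behind C9-N7. On average the four forming and breaking bonds stand at 49% of their change in bond order at the transition state.

B: So where does the saddle point stand?

A: On its place along the path, the blind forecast that the transition state would be central holds: the transition state is central.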